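`C[C:2](=O)[CH2:5]/[C:7](C)=[N:4]/N`

A ring of four atoms, C2, C5, C7 and N4, carries all the bond changes at the saddle point of the step `C[C:2](=O)[CH2:5]/[C:7](C)=[N:4]/N>>C[C:2](=O)[N:4](N)[C:7](C)=[CH2:5]`. On the left, C2 is the carbonyl carbon of a ketone, bonded to a methyl group, to its oxygen and to the methylene carbon C5. C5 is bonded in turn to C7, and C7 bears a methyl group and a double bond to N4, whose other substituent is an amino nitrogen. On the right, the carbonyl carbon is bonded to N4, and C5 has become a terminal methylene group on C7. The drawn structures ask for four changes: C2-N4 forms, C5-C2 breaks, C5-C7 rises to a double bond and C7-N4 drops to a single bond.

The saddle point and the minima on both sides were optimised at B3LYP-D3(BJ)/def2-SVP, the geometry's own level; B3LYP/def2-SVP and M06-2X/def2-TZVP enter as single points on those geometries. How high is the barrier for this step? How far does its number differ from one level to the next, and what becomes of the reaction energy? For what comes next, barriers are counted from the minimum at the reactant end of the path; unless something else is named they are given in electronic energy, in the gas phase, at B3LYP-D3(BJ)/def2-SVP.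

The first single point keeps the basis set of the optimisation. Here, in electronic energy in the gas phase, the change from B3LYP-D3(BJ)/def2-SVP to B3LYP/def2-SVP//B3LYP-D3(BJ)/def2-SVP moves the barrier, counted from the minimum at the reactant end of the path, by 0.5 kcal/mol, which counts as about the same. The second single point has another functional and another basis set. Here, in electronic energy in the gas phase, the change from B3LYP-D3(BJ)/def2-SVP to M06-2X/def2-TZVP//B3LYP-D3(BJ)/def2-SVP raises the barrier, counted from the minimum at the reactant end of the path, by 2.6 kcal/mol.

With the shifts stated, the barriers themselves come next. The optimisation level gives a barrier in electronic energy above the minimum at the reactant end of the path at B3LYP-D3(BJ)/def2-SVP in the gas phase that comes to 50.4 kcal/mol. The first single point yields a barrier in electronic energy above the minimum at the reactant end of the path at B3LYP/def2-SVP//B3LYP-D3(BJ)/def2-SVP in the gas phase that comes to 50.9 kcal/mol. The second single point yields a barrier in electronic energy above the minimum at the reactant end of the path at M06-2X/def2-TZVP//B3LYP-D3(BJ)/def2-SVP in the gas phase that comes to 53.0 kcal/mol.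

There remain the two ends of the path, the drawn reactant and the drawn product. The optimisation level comes out with a reaction energy of -3.7 kcal/mol in electronic energy between the minima at the two ends of the path at B3LYP-D3(BJ)/def2-SVP in the gas phase. The first single point returns a reaction energy of -2.8 kcal/mol in electronic energy between the minima at the two ends of the path at B3LYP/def2-SVP//B3LYP-D3(BJ)/def2-SVP in the gas phase. The second single point returns a reaction energy of -3.0 kcal/mol in electronic energy between the minima at the two ends of the path at M06-2X/def2-TZVP//B3LYP-D3(BJ)/def2-SVP in the gas phase.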